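`[CH:3]#[N+:8][S-:9].C[C:6](C)=[CH:2]c1ccoc1>>C[C:6]1(C)[S:9][N:8]=[CH:3][C@@H:2]1c1ccoc1`

`FC(F)[C:3]#[N+:8][S-:9].C[C:6](C)=[CH:2]c1ccoc1>>C[C:6]1(C)[S:9][N:8]=[C:3](C(F)F)[C@H:2]1c1ccoc1`

Each of the two reactions drawn here, read from left to right, is a 1,3-dipolar cycloaddition of a nitrile sulfide to an alkene.

The alkene is the same molecule in the hydrogen member and the difluoromethyl member: `C[C:6](C)=[CH:2]c1ccoc1`, whose double bond C2-C6 joins C6, which bears two methyl groups, to C2, which bears one hydrogen and a furan ring. The reacting chain of the nitrile sulfide is also common to both: C3 is drawn with a triple bond to N8, N8 carries a formal positive charge, and the terminal sulfur S9 carries a formal negative charge. The bond changes are the same in both members. Two bonds form, C3-C2 and S9-C6, and no bond breaks. C2-C6 drops to a single bond, and C3-N8 is drawn as a double bond in the product. The furan ring and the two methyl groups have no part in these changes.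

The one group that differs stands on C3: a hydrogen in the hydrogen member, `[CH:3]#[N+:8][S-:9]`, and a difluoromethyl group in the difluoromethyl member, `FC(F)[C:3]#[N+:8][S-:9]`. It therefore sits directly on a reacting atom, the carbon at one end of the new bond C3-C2.

The products are `C[C:6]1(C)[S:9][N:8]=[CH:3][C@@H:2]1c1ccoc1` and `C[C:6]1(C)[S:9][N:8]=[C:3](C(F)F)[C@H:2]1c1ccoc1`. Each contains a five-membered ring of one sulfur, one nitrogen and three carbons. Around that ring the atoms run S9, N8, C3, C2, C6, and the formal charges of the nitrile sulfide are gone.

The barriers are given in electronic energy, in the gas phase; which barrier is the lower is said only for gaps over 1.0 kcal/mol; the geometries come from B3LYP-D3(BJ)/def2-SVP for both levels; for either member a barrier is the height above the separated molecules.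

The barriers at B3LYP/def2-SVP are 15.5 kcal/mol for the hydrogen member and 13.3 kcal/mol for the difluoromethyl member; between the two lies a gap of 2.2 kcal/mol, the difluoromethyl member being the lower.

At B3LYP-D3(BJ)/def2-SVP the barrier is 6.8 kcal/mol for the hydrogen member and 2.2 kcal/mol for the difluoromethyl member, a gap of 4.6 kcal/mol with the difluoromethyl member as the lower.

With the change of level the hydrogen member's barrier moves by -8.7 kcal/mol and the difluoromethyl member's by -11.1 kcal/mol: the gap (the difluoromethyl member's barrier less the hydrogen member's) goes from -2.2 kcal/mol to -4.6 kcal/mol and so moves by 2.4 kcal/mol.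

Among 522 counted pairs that 364 reactions of the class form, by size, the median move is 9.3 kcal/mol for a barrier and 0.6 kcal/mol for a gap, and eight gaps of ten move by 1.8 kcal/mol or less; the order that is called at B3LYP/def2-SVP, in 317 pairs, stands at B3LYP-D3(BJ)/def2-SVP in 227, is turned round in 8 and is too close to call in 82; the count takes in this pair too.

When a further pair of the class is taken up, the gap at B3LYP-D3(BJ)/def2-SVP is estimated as the gap at B3LYP/def2-SVP, plus or minus 1.8 kcal/mol in eight cases of ten; the barriers themselves move at least twice as far: 9.3 kcal/mol in the median against 0.6 kcal/mol; these numbers leave aside how near either level comes to the truth.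

Worked on this pair: a move of 2.4 kcal/mol, beyond the allowance of 1.8 kcal/mol; the order of the two holds, with the difluoromethyl member the lower at B3LYP/def2-SVP as at B3LYP-D3(BJ)/def2-SVP.

How often such an estimate holds was counted on some computed cases of the class; for further cases it may hold less often.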